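What can be read off the drawing before any number is asked for? The reactant `[CH2:6]=[CH:4][CH2:8][CH2:3][CH:5]=[CH2:7]` is a chain of six carbons with a vinyl group at each end. C6 and C7 are terminal methylene carbons, C4 and C5 each carry one hydrogen, and C8 and C3 are the two saturated methylene carbons in the middle. None of the six reacting carbons bears anything but hydrogen. The product `[CH2:6]([CH:4]=[CH2:8])[CH2:7][CH:5]=[CH2:3]` is the same molecule with the roles of the atoms exchanged.

Which bonds have to change? C6-C7 forms between the two chain ends. C8-C3 breaks in the middle. C4-C8 rises to a double bond and C3-C5 rises to a double bond. C6-C4 drops to a single bond and C5-C7 drops to a single bond. The six reacting atoms make a ring of six at the transition state, and the shape followed here is the boat.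

What would one expect from the structures alone? The forecaster reasoned that identical ends should put the transition state at the midpoint of the path. It reasoned that bond breaking and bond making should be mirror images of each other, so that neither would change ahead of the other. The forecaster thought that the boat would cost more than the chair, since the two allyl parts would lie eclipsed and their middle carbons would repel each other. It expected no help from substituents, since the reacting atoms carry none. The forecaster expected a smooth run through one transition state, since the boat should relax directly to either end.

What has to be fixed before a number can be trusted? The conventions come next: energies are given in electronic energy at B3LYP-D3(BJ)/def2-SVP in the gas phase, unless something else is named, and a barrier is counted from the minimum at the reactant end of the path. Likewise, bond orders are Wiberg bond orders in the IAO basis and charges are IAO charges.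

Where do the two ring-closing contacts stand at the top of the path? The calculation gives the following for the two contacts across the ring: 50% into the stretch of the path in which the bonds change, the electronic energy at B3LYP-D3(BJ)/def2-SVP in the gas phase stands at 40.2 kcal/mol above the minimum at the reactant end of the path; C6-C7 is 2.22 Å long (bond order 0.40), C8-C3 is 2.22 Å long (0.40). On the location of the saddle point, the blind forecast that the transition state would be central holds: judged by how far the bond changes have come, the transition state is central.

How high is the top? The calculation gives a barrier of 40.2 kcal/mol in electronic energy above the minimum at the reactant end of the path at B3LYP-D3(BJ)/def2-SVP in the gas phase. On the same geometry the second method gives a barrier of 46.9 kcal/mol in electronic energy above the minimum at the reactant end of the path at ωB97M-V/def2-TZVP//B3LYP-D3(BJ)/def2-SVP in the gas phase. On the height, the blind forecast of 41.0 kcal/mol for the barrier in electronic energy above the minimum at the reactant end of the path at B3LYP-D3(BJ)/def2-SVP in the gas phase came out 0.8 kcal/mol too high, which counts as a hit.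

What remains to look at on the product side? The thing to check is the contact between the old chain ends and the gap between the old middle carbons. According to the calculation, 95% into the stretch of the path in which the bonds change, the electronic energy at B3LYP-D3(BJ)/def2-SVP in the gas phase stands at 19.4 kcal/mol above the minimum at the reactant end of the path; C6-C7 is 1.70 Å long (bond order 0.90), C8-C3 is 2.63 Å long (0.04).

Does the path hold anything besides its one summit? On its shape, the blind forecast that the path would run in one stage holds: the path has a single stage.

And the sequence of the two bonds? The calculation places a marker for each. For the breaking bond, C8-C3 is half changed at 44% of the stretch of the path in which the bonds change. For the forming bond, C6-C7 is half changed at 56% of that stretch. On the sequence, the blind forecast that the two bonds would change together along the path has the numbers leaning against it: they put the breaking of C8-C3 ahead of the forming of C6-C7, though not by enough on every measure for a firm call.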